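The forecaster saw the structures, the bonds that change, the level and the medium, and it saw no number of the calculation. The reaction as drawn is `CS(=O)(=O)[C:8]([CH:3]=[CH2:6])=[CH2:1].c1coc(C[CH:7]=[O:9])c1>>CS(=O)(=O)[C:8]1=[CH:3][CH2:6][C@@H:7](Cc2ccco2)[O:9][CH2:1]1`.

As drawn, from left to right, this step is a hetero-Diels-Alder reaction of a diene with a heterodienophile.

Partner A is `[CH2:6]=[CH:3][C:8](=[CH2:1])S(C)(=O)=O`, which bears C1, C3, C6 and C8, and partner B is `[O:9]=[CH:7]Cc1ccco1`, which bears C7 and O9. In partner A, C8 carries the methylsulfonyl group and is joined to both C1 and C3, while C6 is the open end beyond C3. In partner B, C7 is the aldehyde carbon and O9 its oxygen, and a methylene group links C7 to the furan ring.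

Which bonds have to change? C6-C7 and C1-O9 are the two new bonds, and they close a six-membered ring of O9, C1, C8, C3, C6 and C7. In the drawn product, C3-C8 rises to a double bond. C6-C3, C8-C1 and C7-O9 each drop to a single bond.

How high should the barrier be? The forecaster reasoned that the methylsulfonyl group would drain electron density from the diene. It expected the carbonyl group to be electron poor as well. The forecaster concluded that neither partner would be a good donor. Poorly paired frontier orbitals should then make for a steep climb.

How should the two new bonds compare in length? The forecaster expected them to be unequal. It reasoned that the oxygen lone pair would reach toward an electrophilic C1. C1-O9 should therefore be the more advanced bond. C6-C7 should stay the longer of the two, forming at the less activated end of the diene.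

Where on the path should the transition state lie? The forecaster reasoned that both bonds would still be long there and that the diene would not yet have rearranged. It concluded that the transition state should lie near the middle of the path.

Now to the calculation and the height of the climb. The setting, unless another is named: electronic energy, ωB97M-V/def2-TZVP//B3LYP-D3(BJ)/def2-SVP, the gas phase, with a barrier measured from the separated molecules. The geometry level by itself yields a 15.0 kcal/mol barrier in electronic energy above the separated molecules at B3LYP-D3(BJ)/def2-SVP in the gas phase. The step then stands at a 20.3 kcal/mol barrier in electronic energy above the separated molecules at ωB97M-V/def2-TZVP//B3LYP-D3(BJ)/def2-SVP in the gas phase. The blind forecast of 26.0 kcal/mol for the barrier in electronic energy above the separated molecules at ωB97M-V/def2-TZVP//B3LYP-D3(BJ)/def2-SVP in the gas phase lies 5.7 kcal/mol over the calculated value.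

What lies beyond the barrier? The two sides of the reaction differ by a -32.4 kcal/mol reaction energy in electronic energy between the separate, relaxed molecules of the two sides at ωB97M-V/def2-TZVP//B3LYP-D3(BJ)/def2-SVP in the gas phase.

What does it cost to bend each molecule into its shape at the saddle point? The electronic distortion energy of partner B at B3LYP-D3(BJ)/def2-SVP in the gas phase, 14.7 kcal/mol, is smaller than that of partner A, 26.0 kcal/mol. Against that cost stands an electronic interaction energy of -25.6 kcal/mol between the two distorted partners at the transition state at B3LYP-D3(BJ)/def2-SVP in the gas phase.

Which way does charge pass between the two molecules? By bond order is meant the Wiberg bond order in the IAO basis, by charge the IAO charge, at B3LYP-D3(BJ)/def2-SVP. Across the partners, the gap from the HOMO of partner B to the LUMO of partner A at B3LYP-D3(BJ)/def2-SVP, 4.4 eV, is smaller than the gap from the HOMO of partner A to the LUMO of partner B at B3LYP-D3(BJ)/def2-SVP, 6.4 eV. At the saddle point, partner A has given up 0.15 e of charge at the transition state, and partner B has taken up 0.15 e of charge at the transition state.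

What do the two new bonds measure? The reacting atoms form a ring of six atoms on this exo path. The optimised structure has C6-C7 measuring 2.12 Å at the transition state. The forecast of 2.30 Å for C6-C7 is 0.18 Å longer than the calculated value. The same structure has C1-O9 measuring 1.97 Å. The forecast of 2.02 Å for C1-O9 is 0.05 Å longer than the calculated value and counts as a hit. The finished ring then shows C6-C7 measuring 1.54 Å at the product end of the path and C1-O9 measuring 1.42 Å.

How far have the bonds come at the saddle point? The new bonds appear as C6-C7 with a bond order of 0.43 at the transition state and C1-O9 with a bond order of 0.39. Around the old diene stand C3-C8 with a bond order of 1.38, C6-C3 with a bond order of 1.45 and C8-C1 with a bond order of 1.42. The carbonyl group has C7-O9 with a bond order of 1.45. C6-C7 has made 44% of its change in bond order, and C1-O9 has made 41% of its change in bond order. At the transition state, C6-C7 and C1-O9 are about equally far along, with a synchronicity of 0.96 at the transition state. On average the two forming bonds stand at 42% of their change in bond order at the transition state. The blind forecast that the transition state would be central holds: this is a central transition state.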